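I start with the drawing: `C/[C:4]([N:3]=[N+:1]=[N-:6])=[N:8]\c1ccoc1>>C[c:4]1[n:3][n:1][n:6][n:8]1-c1ccoc1`. C4 is the hub. It carries a methyl group, a chain of three nitrogens and a double bond to N8. The chain runs N3, N1, N6. N3 sits on C4, N1 carries the plus charge, and N6 carries the minus charge at the open end. N8 carries a furan ring, joined through a carbon that does not touch the ring oxygen. So the two arms of C4 are the chain and N8.

As drawn, from left to right, this step is an azide-tetrazole ring closure.

I look at the right-hand side. It holds a ring of five atoms, four of them nitrogen and one carbon. The methyl group stays on C4 and the furan ring stays on N8. The formal charges of the left-hand side are gone. N6 and N8 are the two atoms that meet, so N8-N6 is the new bond. It is the only bond that forms, and nothing breaks. The other changes lie in bonds that are there on both sides. To speak of them I fix a scale. By bond order is meant the Wiberg bond order in the IAO basis, by charge the IAO charge. C4-N3 goes up in order, while N8-C4 and N1-N6 go down.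

That is the list. Now I set my questions. How many stages does the path have? Where along the stretch of bond change does the transition state lie? How high is it? How far has N8-N6 come at the points I pick on the way?

I take them in turn, and I need a convention for the energies. What follows is electronic energy at B3LYP-D3(BJ)/def2-SVP in the gas phase wherever nothing else is named, with each barrier counted from the minimum at the reactant end of the path.

I begin with the count of stages: the path has a single stage. Next, the position of the saddle point. The transition state lies at 35% of the stretch of the path in which the bonds change. Judged by how far the bond changes have come, the transition state is early.

I want the height of that saddle point. The climb comes out as a 14.3 kcal/mol barrier in electronic energy above the minimum at the reactant end of the path at B3LYP-D3(BJ)/def2-SVP in the gas phase, next to a 14.6 kcal/mol barrier in electronic energy above the minimum at the reactant end of the path at ωB97M-V/def2-TZVP//B3LYP-D3(BJ)/def2-SVP in the gas phase.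

I commit to that height and turn to the molecule. The atoms to watch now are N6 and N8, the pair that closes the ring. At 49% of the stretch of the path in which the bonds change the electronic energy at B3LYP-D3(BJ)/def2-SVP in the gas phase is 13.4 kcal/mol above the minimum at the reactant end of the path, with N8-N6 at 1.99 Å (bond order 0.50).

I stay with the same bond and ask where its change reaches the midpoint. N8-N6 reaches half of its change at 58% of the stretch of the path in which the bonds change.

I move on along the stretch, with my eye still on the gap between N6 and N8. At 97% of the stretch of the path in which the bonds change the electronic energy at B3LYP-D3(BJ)/def2-SVP in the gas phase is 5.5 kcal/mol below the minimum at the reactant end of the path, with N8-N6 at 1.45 Å (bond order 1.09). At 97% of that stretch the path is not yet at its end: the energy there lies 5.8 kcal/mol above the minimum at the product end of the path. The calculation gives a -11.3 kcal/mol reaction energy in electronic energy between the minima at the two ends of the path at B3LYP-D3(BJ)/def2-SVP in the gas phase. This step's reaction energy is better taken from ωB97M-V/def2-TZVP, which on the same geometries gives -18.4 kcal/mol.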